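Faced with `CN(C)C(=O)[CH2:5][CH2:2][O:4][C:7](C)=[O:9]>>C[C:7]([OH:9])=[O:4].CN(C)C(=O)[CH:5]=[CH2:2]`, the forecaster pictured a ring of six reacting atoms running through O9, C7, O4, C2, C5 and H5. As drawn, from left to right, this step is an ester pyrolysis (syn elimination of an acid from a carboxylic or carbonic ester). The drawing fixes the bookkeeping for everything that comes next. H5-O9 forms, and H5-C5 and C2-O4 break. C5-C2 rises to a double bond, O4-C7 rises to a double bond, and C7-O9 drops to a single bond. C5 carries the dimethylamide group, and C7 carries a methyl group. No atom bears a formal charge on either side.

What might the dimethylamide group on C5 do to all this? The forecaster reasoned from the barrier to be expected of hydrogen shifts through rings of this size. It argued that the group would make H5 more acidic. It reasoned that the group would also stabilize negative character on C5. Hydrogen transfer should then be somewhat more advanced than in an unsubstituted ester, and the barrier should sit below the plain case. The forecaster thought the s-cis shape would let conjugation build at the transition state and help a little further. It judged that the free energy barrier should lie close to the electronic one. Where should H5 stand at the saddle point? The forecaster expected it between C5 and O9, slightly closer to the oxygen. It reasoned that the amide group would encourage early proton loss. C2-O4 should have broken part of the way by then. The forecaster concluded that the transition state would be central.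

What has to be established before any of that can be tested? A saddle point has to exist on the path between these structures. The calculation locates one with a single imaginary frequency of 1153i cm-1. The path runs in one stage. Which motions carry that mode? The hydrogen's two bonds are the place to look: of the stretching of the three forming and breaking bonds in the imaginary mode, H5-C5 makes up 53%, and of the stretching of the three forming and breaking bonds in the imaginary mode, H5-O9 makes up 45%. The carbon-oxygen bond that breaks has the remaining share: of the stretching of the three forming and breaking bonds in the imaginary mode, C2-O4 makes up 2%.

What do the distances say? The bond from H5 to C5 starts with an H5-C5 distance of 1.10 Å at the reactant end of the path, and the optimised saddle point has an H5-C5 distance of 1.47 Å at the transition state. The forecast of 1.38 Å for H5-C5 is 0.09 Å shorter than the calculated value and counts as a hit. On the oxygen side of the hydrogen, the path ends with an H5-O9 distance of 0.97 Å at the product end of the path, and the saddle point has an H5-O9 distance of 1.16 Å at the transition state. The forecast of 1.22 Å for H5-O9 is 0.06 Å longer than the calculated value and counts as a hit. For the bond between carbon and oxygen, the computed structures show a C2-O4 distance of 1.44 Å at the reactant end of the path and then a C2-O4 distance of 1.79 Å at the transition state.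

Distances alone leave open how far each bond has come, and that needs a measure of bonding. Here, by bond order is meant the Wiberg bond order in the IAO basis, by charge the IAO charge, at B3LYP-D3(BJ)/def2-SVP. The optimised structure has H5-O9 with a bond order of 0.49 at the transition state, H5-C5 with a bond order of 0.34 and C2-O4 with a bond order of 0.52. The bond order of C2-O4 at the transition state, 0.52, is larger than that of H5-C5, 0.34. The other bonds of the ring need the same check, and there the saddle point has C5-C2 with a bond order of 1.27 at the transition state, O4-C7 with a bond order of 1.44 and C7-O9 with a bond order of 1.39. How much of each change has been made? H5-O9 stands at 59% of its change in bond order, and H5-C5 stands at 64% of its change in bond order. C2-O4 stands at 43% of its change in bond order. H5-C5 is further along than C2-O4 at the transition state. The three forming and breaking bonds have made 55% of their change in bond order on average at the transition state. The blind forecast that the transition state would be central holds: the saddle point is central.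

Where does the charge sit along the way? On H5 the calculation has a charge of 0.15 e on H5 at the reactant end of the path and then a charge of 0.30 e on H5 at the transition state. On C5 the values are a charge of -0.30 e on C5 at the reactant end of the path and then a charge of -0.42 e on C5 at the transition state. C2 shows a charge of -0.04 e on C2 at the reactant end of the path and then a charge of -0.04 e on C2 at the transition state.

The energies are the remaining question, and they need a convention: the level is ωB97M-V/def2-TZVP//B3LYP-D3(BJ)/def2-SVP in the gas phase and the energies are given in free energy (harmonic, 1 M), unless something else is named; a barrier is counted from the minimum at the reactant end of the path. How far apart do the two ends of the path lie? Between them stands a reaction energy of 9.0 kcal/mol in free energy (harmonic, 1 M) between the minima at the two ends of the path at ωB97M-V/def2-TZVP//B3LYP-D3(BJ)/def2-SVP in the gas phase. Does a continuum medium move the climb? Going from the gas phase to the SMD (solvation model based on density) continuum model of acetonitrile at B3LYP-D3(BJ)/def2-SVP, in electronic energy, raises the barrier, counted from the reactant at its lowest located minimum, by 1.1 kcal/mol. Going from the gas phase to the SMD (solvation model based on density) continuum model of toluene at B3LYP-D3(BJ)/def2-SVP, in electronic energy, moves the barrier, counted from the reactant at its lowest located minimum, by 0.6 kcal/mol, which counts as about the same. And the barrier itself, level by level? The barrier in free energy (harmonic, 1 M) above the minimum at the reactant end of the path in the gas phase, always with the saddle point and the minima on both sides as optimised at B3LYP-D3(BJ)/def2-SVP, comes to 37.1 kcal/mol at B3LYP-D3(BJ)/def2-SVP, 41.0 kcal/mol at B3LYP/6-31G(d), 45.0 kcal/mol at M06-2X/6-31G(d), 37.8 kcal/mol at PBE0-D3(BJ)/def2-TZVP and 40.5 kcal/mol at ωB97M-V/def2-TZVP. The blind forecast of 42.0 kcal/mol for the barrier in free energy (harmonic, 1 M) above the minimum at the reactant end of the path at ωB97M-V/def2-TZVP//B3LYP-D3(BJ)/def2-SVP in the gas phase lies 1.5 kcal/mol over the calculated value and counts as a hit.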